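`C[C:3]1=[CH:1][CH:7]=[CH:9]CC1.COC(=O)[C:8]#[C:2]C(F)(F)F`

The ring in which the bonds change has six atoms, C3, C1, C7, C9, C2 and C8, and the reaction as drawn shows where they sit: `C[C:3]1=[CH:1][CH:7]=[CH:9]CC1.COC(=O)[C:8]#[C:2]C(F)(F)F>>COC(=O)[C:8]1=[C:2](C(F)(F)F)[C@H:9]2CC[C@:3]1(C)[CH:1]=[CH:7]2`. A sceptic reads the structures before asking for any energy. C3 carries the methyl group, C8 the ester group and C2 the trifluoromethyl group. The new bonds are C3-C8 and C9-C2. C3-C1 drops to a single bond, C7-C9 drops to a single bond, and C1-C7 rises to a double bond. C8-C2 is drawn triple on the left and double on the right.

As drawn, from left to right, this step is a Diels-Alder reaction with an alkyne as the dienophile. Turning an acyl group about its bond to the alkyne carbon can give more than one saddle point, and only one of them is given here, so its barrier is not shown to be the lowest; in a check of twelve reactions of ester and ketone alkynes (b3lyp-d3bj with def2-svp, three starts each, one group turned) two or three were found, the next about as high as the lowest on ten.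

What has to be known next? How high is this saddle point, and high in what sense: which kind of energy, counted from which zero? Does the figure stay put when one kind of energy gives way to another? And where does the step end?

A figure means nothing until its terms are fixed. Here, energies are given in electronic energy at ωB97M-V/def2-TZVP//B3LYP-D3(BJ)/def2-SVP in the gas phase and a barrier is counted from the separated molecules, unless something else is named. On that footing the step carries a barrier of 10.3 kcal/mol in electronic energy above the separated molecules at ωB97M-V/def2-TZVP//B3LYP-D3(BJ)/def2-SVP in the gas phase.

That bare figure treats the nuclei as motionless, and the sceptic asks what their vibration does to it. Zero-point energy is the vibrational energy that a molecule keeps even in its lowest state. Counting it, the calculation arrives at a barrier of 11.6 kcal/mol in electronic energy with zero-point energy above the separated molecules at ωB97M-V/def2-TZVP//B3LYP-D3(BJ)/def2-SVP in the gas phase. As a shift, at B3LYP-D3(BJ)/def2-SVP in the gas phase, electronic energy with zero-point energy in place of electronic energy raises the barrier, counted from the separated molecules, by 1.3 kcal/mol.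

What about enthalpy? The step has a barrier of 11.1 kcal/mol in enthalpy above the separated molecules at ωB97M-V/def2-TZVP//B3LYP-D3(BJ)/def2-SVP in the gas phase. As a shift, at B3LYP-D3(BJ)/def2-SVP in the gas phase, enthalpy in place of electronic energy moves the barrier, counted from the separated molecules, by 0.8 kcal/mol: the two values count as about the same.

Free energy is the next kind to examine. Its harmonic form yields a barrier of 26.9 kcal/mol in free energy (harmonic, 1 atm) above the separated molecules at ωB97M-V/def2-TZVP//B3LYP-D3(BJ)/def2-SVP in the gas phase. As a shift, at B3LYP-D3(BJ)/def2-SVP in the gas phase, free energy (harmonic, 1 atm) in place of electronic energy raises the barrier, counted from the separated molecules, by 16.6 kcal/mol.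

Does the treatment of the low modes alter that answer? With those modes handled after Grimme, the step shows a barrier of 26.9 kcal/mol in free energy (low modes after Grimme, 1 atm) above the separated molecules at ωB97M-V/def2-TZVP//B3LYP-D3(BJ)/def2-SVP in the gas phase.

One choice remains open, the standard state. The harmonic treatment then comes to a barrier of 25.0 kcal/mol in free energy (harmonic, 1 M) above the separated molecules at ωB97M-V/def2-TZVP//B3LYP-D3(BJ)/def2-SVP in the gas phase. The Grimme treatment comes to a barrier of 25.0 kcal/mol in free energy (low modes after Grimme, 1 M) above the separated molecules at ωB97M-V/def2-TZVP//B3LYP-D3(BJ)/def2-SVP in the gas phase.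

Where does the step lead once the saddle point is passed?

The step has a reaction energy of -50.2 kcal/mol in electronic energy between the minima at the two ends of the path at B3LYP-D3(BJ)/def2-SVP in the gas phase.

It also has a reaction energy of -54.7 kcal/mol in electronic energy between the minima at the two ends of the path at ωB97M-V/def2-TZVP//B3LYP-D3(BJ)/def2-SVP in the gas phase.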